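The reaction `[CH:9]#[N+:4][CH2-:1].C[C:2](C(F)(F)F)=[CH2:3]>>C[C@:2]1(C(F)(F)F)[CH2:1][N:4]=[CH:9][CH2:3]1` has two bonds to make, C9-C3 and C1-C2. As drawn, from left to right, this step is a 1,3-dipolar cycloaddition of a nitrile ylide to an alkene. The ylide `[CH:9]#[N+:4][CH2-:1]` is a chain of three heavy atoms. C9 carries one hydrogen and is joined by a triple bond to N4, which bears a formal positive charge. N4 is singly bonded to C1, a methylene end with a formal negative charge. The alkene `[CH2:3]=[C:2](C)C(F)(F)F` has a double bond between C3, a methylene end, and C2, which carries a methyl group and a trifluoromethyl group. On the product side stands `C[C@@:2]1(C(F)(F)F)[CH2:3][CH:9]=[N:4][CH2:1]1`, a neutral five-membered ring of four carbons and one nitrogen. The new bond C9-C3 ties the hydrogen-bearing end of the ylide to the methylene end of the alkene. The new bond C1-C2 ties the methylene end of the ylide to the substituted alkene carbon. C3-C2 drops to a single bond. The triple bond from N4 to C9 appears as a double bond in the ring, and both formal charges are gone. C2 has four carbon neighbours in the product and is drawn as a stereocentre with a defined configuration. The energies are electronic, in the gas phase; each reaction energy is taken between the separate, relaxed molecules of the two sides; the geometries come from B3LYP-D3(BJ)/def2-SVP and stay the same at both levels. At B3LYP/def2-SVP this step's reaction energy is -65.7 kcal/mol; at B3LYP-D3(BJ)/def2-SVP it is -72.3 kcal/mol: a shift of -6.6 kcal/mol. Within the class, over 262 counted steps, the median shift is -7.4 kcal/mol and eight of ten fall between -9.0 kcal/mol and -6.1 kcal/mol; among those counted, this step lies inside that span. For a further step of this class, the reaction energy at B3LYP-D3(BJ)/def2-SVP is estimated as the one at B3LYP/def2-SVP less 7.4 kcal/mol; the margin is 1.6 kcal/mol, as far as that span reaches from the median; such a margin covers the move from one level to the other and says nothing of the error left at the second. On this step: -65.7 kcal/mol less 7.4 kcal/mol gives -73.1 kcal/mol; the value computed at B3LYP-D3(BJ)/def2-SVP is -72.3 kcal/mol; the difference, 0.8 kcal/mol, is inside the margin.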